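A methyl group, a cyclopropyl group and an ortho-chlorophenyl group sit on the reacting atoms of `C/[N:3]=[C:5](\C1CC1)[N-:1][N+:8]#[C:7]c1ccccc1Cl>>C[n:3]1[c:5](C2CC2)[n:1][n:8][c:7]1-c1ccccc1Cl`. As drawn, from left to right, this step is a ring closure of an N-imidoyl nitrile imine to a 4H-1,2,4-triazole.

Which atom bears which group in the open chain? The methyl group stands on N3, and N3 is joined by a double bond to C5. C5 carries the cyclopropyl group and a single bond to N1, which bears the negative formal charge. N1 is bonded to N8, and N8 bears the positive formal charge and a triple bond to C7. C7 carries the ortho-chlorophenyl group, with the chlorine on the ring carbon next to the point of attachment.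

Which atoms of this chain become bonded? N3 and C7 are its two ends, and the chain N3, C5, N1, N8, C7 runs between them. The one bond that forms is C7-N3.

What happens to the bonds already drawn? C5-N3 drops to a single bond. N1-C5 rises to a double bond. C7-N8, triple as drawn, becomes a double bond.

What is new in the product? It holds a five-membered ring, closed by C7-N3, and it carries no formal charge. N3 now bears the methyl group and ring bonds to C5 and C7, and C7 bears the ortho-chlorophenyl group and ring bonds to N3 and N8.

The two barriers are taken from the reactant at its lowest located minimum; one level serves throughout, B3LYP-D3(BJ)/def2-SVP in the gas phase, for geometries and harmonic frequencies too; in this class one molecule passes through the saddle point. Zero-point energy is what a molecule's vibrations keep at absolute zero; a barrier takes in its change from starting point to saddle point. The correction of -0.5 kcal/mol carries this step's electronic barrier, 4.9 kcal/mol, to the barrier with zero-point energy, 4.4 kcal/mol. The corrections of 65 counted steps of the class have a median of -0.5 kcal/mol; four fifths lie from -0.6 kcal/mol to -0.4 kcal/mol; the step told here lies inside that range. The rule to carry over: electronic barrier less 0.5 kcal/mol gives the barrier with zero-point energy, within 0.1 kcal/mol for at least four in five counted steps. Checked on this step itself: 4.4 kcal/mol from the rule, 4.4 kcal/mol from the calculation, a distance of 0.0 kcal/mol, inside the margin.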